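`Br[c:2]1o[cH:5][cH:9][cH:7]1.COC(=O)[C:4](F)=[CH2:1]`

Start with what stays the same in both reactions. You have the diene `Br[c:2]1[cH:7][cH:9][cH:5]o1`, a furan ring with bromine on C2 and a hydrogen on C5, and you have an alkene with a methylene end, C1, and a second carbon, C4, that carries the ester group. Two bonds form, C2-C1 and C5-C4, and the reacting atoms close a ring of six atoms. Inside the old furan, C7-C9 rises to a double bond, while C2-C7 and C9-C5 drop to single bonds, and on the alkene C1-C4 drops to a single bond as well. The ring oxygen ends up bridging C2 and C5.

What is changed? One group: the halogen on C4. The fluoro member brings `[CH2:1]=[C:4](F)C(=O)OC`, and the bromo member brings `[CH2:1]=[C:4](Br)C(=O)OC`. Where does that group sit? Right on a reacting atom, as C4 is one end of the new bond C5-C4.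

That leaves you with three open questions. What happens to the barrier? What happens to each of the two new bonds? And where does each reaction end?

Take the barrier now. Unless something else is named, an energy here is an electronic energy at ωB97M-V/def2-TZVP on geometries from B3LYP-D3(BJ)/def2-SVP in the gas phase, and a barrier is counted from the separated molecules. In the calculation, going from the fluoro member to the bromo member lowers the barrier in electronic energy above the separated molecules at ωB97M-V/def2-TZVP//B3LYP-D3(BJ)/def2-SVP in the gas phase by 1.4 kcal/mol, from 19.8 kcal/mol to 18.4 kcal/mol.

Now look at each transition state, one bond at a time. Charges are IAO charges and bond orders are Wiberg bond orders in the IAO basis, at B3LYP-D3(BJ)/def2-SVP. Begin at the carbon that carries the halogen, with C5-C4: C5-C4 at the transition state of the bromo member, 2.46 Å, is longer than that bond at the transition state of the fluoro member, 2.32 Å. Then go across to the methylene end and the bond C2-C1, where C2-C1 at the transition state of the fluoro member, 1.98 Å, is longer than that bond at the transition state of the bromo member, 1.92 Å.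

How do the two distances stand within each member? For the fluoro member, C5-C4 at the transition state of the fluoro member, 2.32 Å, is longer than C2-C1, 1.98 Å. For the bromo member, C2-C1 at the transition state of the bromo member, 1.92 Å, is shorter than C5-C4, 2.46 Å, and at the transition state of the bromo member, C5-C4 is less advanced than C2-C1. Over the whole path, the transition state is central in both members.

What about the charges? For the carbon that carries the halogen, the charge on C4 at the transition state of the bromo member, -0.16 e, is more negative than that at the transition state of the fluoro member, 0.20 e. For the methylene carbon, the charge on C1 at the transition state of the bromo member, -0.25 e, is more positive than that at the transition state of the fluoro member, -0.29 e. Across the diene, the two members are about the same in the charge on C2 and the charge on C5, all at the transition state.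

Where does the step end? As computed, the reaction energy in electronic energy between the separate, relaxed molecules of the two sides at ωB97M-V/def2-TZVP//B3LYP-D3(BJ)/def2-SVP in the gas phase for the fluoro member, -16.8 kcal/mol, is higher than that for the bromo member, -18.4 kcal/mol.

Does the C5-C4 distance at the transition state go along with the barrier here?

In this pair the lower barrier in electronic energy above the separated molecules at ωB97M-V/def2-TZVP//B3LYP-D3(BJ)/def2-SVP in the gas phase goes with the longer C5-C4 distance at the transition state.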